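Student: In `FC(F)(F)[C:7]([O:1][CH2:6][CH:5]=[CH2:2])=[S:9]>>FC(F)(F)[C:7](=[O:1])[S:9][CH2:2][CH:5]=[CH2:6]`, how far along its path does the saddle point lie, and where does that stand among steps of the same kind?

Tutor: Start with the bonds that have to be made and broken: S9-C2 forms and O1-C6 breaks.

As drawn, from left to right, this step is a concerted [3,3] rearrangement of an O-allylic thiono compound to the S-allylic thiolo compound.

Now let us read the two structures atom by atom, beginning with the reactant, `[CH2:2]=[CH:5][CH2:6][O:1][C:7](=[S:9])C(F)(F)F`. C7 bears the trifluoromethyl group, is double-bonded to S9 and is single-bonded to O1. O1 is bonded to C6, a methylene carbon with two hydrogens. C6 is bonded to C5, which bears one hydrogen, and C5 is double-bonded to C2, a terminal methylene carbon. S9 has C7 as its one neighbour.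

Then take the product, `[CH2:6]=[CH:5][CH2:2][S:9][C:7](=[O:1])C(F)(F)F`. C7 still bears the trifluoromethyl group, but its double bond now goes to O1, and O1 has C7 as its one neighbour. S9 is bonded to C7 and to C2. C2 is now the methylene carbon attached to the heteroatom, and it is single-bonded to C5. C5 is double-bonded to C6, which has become the terminal methylene carbon.

The drawn bonds along the chain change as well. C7-O1 rises to a double bond, and S9-C7 drops to a single bond. C6-C5 rises to a double bond, and C5-C2 drops to a single bond. So the three-carbon unit is attached through C6 on the left of the arrow and through C2 on the right, and it has moved from oxygen to sulfur.

Walk along the reacting atoms in order: S9, C7, O1, C6, C5, C2. The two ends of that chain, S9 and C2, are the atoms that become bonded. At the saddle point these six atoms form a ring, and its shape is a chair: they lie roughly as in the chair form of cyclohexane. Among these six atoms, C7 bears the one group other than hydrogen, the trifluoromethyl group, while C6, C5 and C2 bear hydrogens alone.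

At B3LYP-D3(BJ)/def2-SVP in the gas phase: electronic energies, counted from the minimum at the reactant end of the path; a bond's progress is the share made of its change in Wiberg bond order between the path's two ends.

24.7 kcal/mol is the barrier, -6.1 kcal/mol the reaction energy.

The saddle point has S9-C2 at 2.65 Å (bond order 0.26) and O1-C6 at 1.92 Å (bond order 0.41).

The 205 steps of its class, computed alike, have a median of 42% for how far the two forming and breaking bonds have come at the saddle point, and eight of ten lie between 40% and 44%; here it is 40% on the mean: this step lies at the lower edge of that span, within a point of its end.

These steps split at their median reaction energy, -11.7 kcal/mol: the more downhill half has its saddle points at a median of 41%, the other half at 43%: 2 points apart, the more downhill half the less far along, but step by step the tie is weak (a correlation of +0.47 between reaction energy and progress; under +0.50): in this class the two halves do not part clearly; this step is of the less downhill half.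

Beside two other classes computed alike, from the most downhill on, each with its median reaction energy and the median of how far the bonds have come at its saddle points: a [4+2] cycloaddition of an alpha-oxoketene with an alkyne to a 4H-pyran-4-one, 292 steps: -58.4 kcal/mol, 24%; this step's class, 205 steps: -11.7 kcal/mol, 42%; a retro-Diels-Alder loss of an alkyne from a 7-oxanorbornadiene to a furan, 224 steps: +11.2 kcal/mol, 60%.

Over the steps of this step's class the bond in S9-C2's place is the further along at the saddle point in 0 of every 100, the one in O1-C6's place in 77; in 23 the two are level or no call can be made; in this step O1-C6 is the further along.

Within 2 points of the median of this step's class: there lie eight of ten or more of its steps, and so much a next step of the class has to allow for.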